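Start with what changes in `CO[B:5](OC)[CH2:7]/[CH:6]=[CH:2]/c1cccc(C#N)c1>>CO[B:5](OC)[C@@H:2](c1cccc(C#N)c1)[CH:6]=[CH2:7]`: B5-C7 has to break and B5-C2 has to form. Boron therefore travels from one end of the three-carbon chain C7-C6-C2 to the other. In the drawn structures, C7-C6 rises to a double bond and C6-C2 drops to a single bond. B5 keeps its two methoxy groups, and the benzene ring on C2 keeps its cyano group. Nothing leaves and nothing joins, so the two ends of the step are isomers. C2 ends as a stereocentre in the product as drawn.

The step drawn here, read from left to right, is a 1,3-borotropic shift of an allylboron compound.

How high is the barrier of this step? And which number do I mean by that word, when one saddle point can be quoted in several kinds of energy and at several levels? How far from each other do those numbers sit, and in which direction?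

Convention for these notes: unless something else is named, an energy here is an electronic energy at ωB97M-V/def2-TZVP on geometries from B3LYP-D3(BJ)/def2-SVP in the gas phase, and a barrier is counted from the reactant at its lowest located minimum. On that footing, the saddle point stands at a 38.2 kcal/mol barrier in electronic energy above the reactant at its lowest located minimum at ωB97M-V/def2-TZVP//B3LYP-D3(BJ)/def2-SVP in the gas phase.

Now the kinds of energy, one at a time. Zero-point energy is the vibrational energy that a structure keeps even in its lowest vibrational state. Including it yields a 37.1 kcal/mol barrier in electronic energy with zero-point energy above the reactant at its lowest located minimum at ωB97M-V/def2-TZVP//B3LYP-D3(BJ)/def2-SVP in the gas phase.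

Enthalpy is the next stop, where the step has a 36.6 kcal/mol barrier in enthalpy above the reactant at its lowest located minimum at ωB97M-V/def2-TZVP//B3LYP-D3(BJ)/def2-SVP in the gas phase.

Free energy comes after that, and the saddle point stands at a 39.8 kcal/mol barrier in free energy (harmonic, 1 atm) above the reactant at its lowest located minimum at ωB97M-V/def2-TZVP//B3LYP-D3(BJ)/def2-SVP in the gas phase.

Then the treatment of the low modes, which leaves the step with a 38.5 kcal/mol barrier in free energy (low modes after Grimme, 1 atm) above the reactant at its lowest located minimum at ωB97M-V/def2-TZVP//B3LYP-D3(BJ)/def2-SVP in the gas phase.

The standard state is the remaining switch, and with it the calculation has a 38.5 kcal/mol barrier in free energy (low modes after Grimme, 1 M) above the reactant at its lowest located minimum at ωB97M-V/def2-TZVP//B3LYP-D3(BJ)/def2-SVP in the gas phase.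

Next, hold the geometries still and swap the level. With the saddle point and the minima on both sides kept as optimised at B3LYP-D3(BJ)/def2-SVP, the barrier in electronic energy above the reactant at its lowest located minimum in the gas phase comes to 40.1 kcal/mol at B3LYP-D3(BJ)/def2-SVP, 36.8 kcal/mol at M06-2X/def2-TZVP, 37.0 kcal/mol at PBE0-D3(BJ)/def2-TZVP, 37.5 kcal/mol at ωB97X-D/def2-SVP and 38.2 kcal/mol at ωB97M-V/def2-TZVP.

Last come the continuum solvent models, each taken on its own. Going from the gas phase to a conductor-like polarizable continuum model of acetonitrile at B3LYP-D3(BJ)/def2-SVP, in electronic energy, moves the barrier, counted from the reactant at its lowest located minimum, by 0.4 kcal/mol, which counts as about the same. Changing the solvent, going from the gas phase to a conductor-like polarizable continuum model of toluene at B3LYP-D3(BJ)/def2-SVP, in electronic energy, moves the barrier, counted from the reactant at its lowest located minimum, by 0.3 kcal/mol, which counts as about the same.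

Where does the step lead, once boron sits on C2?

The step has a reaction energy in electronic energy between the minima at the two ends of the path at ωB97M-V/def2-TZVP//B3LYP-D3(BJ)/def2-SVP in the gas phase that comes to 8.9 kcal/mol.

The path shows a reaction energy in electronic energy between the minima at the two ends of the path at B3LYP-D3(BJ)/def2-SVP in the gas phase that comes to 9.9 kcal/mol.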